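The forecaster could see two drawn structures, the bonds that change, the method and the medium. It could not see a single energy, length or bond order. What the drawings give is this. The reactant `C[CH:8]1[C:1](=O)O[CH:5]=[C:2]1O` is a five-membered lactone. C8 carries the methyl group and is bonded to the carbonyl carbon C1 on one side and to C2 on the other. C2 carries the hydroxyl group and is double-bonded to C5, and C5 is bonded to the ring oxygen, which leads back to C1. In the product `C/[CH:8]=[C:2](\O)[CH:5]1O[C:1]1=O` the carbonyl carbon has moved. C8-C1 breaks and C1-C5 forms, so C1, C5 and the ring oxygen now make a three-membered lactone. C2-C5 drops to a single bond, and C8-C2 rises to a double bond. The hydroxyl group and the methyl group end up on a side chain outside the small ring.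

The forecaster reasoned that the carbonyl carbon would slide from C8 to C5 in one motion across the three-carbon unit. It expected the squeezing of C1, C5 and the ring oxygen into a three-membered ring to cost a great deal of energy. The forecaster concluded that the product should therefore lie high above the reactant. It argued that a transition state on such a climb should be late. The forecaster pictured the new bond as already rather short there, and it pictured the old bond as stretched past its usual length but still holding on. For the barrier the forecaster thought of a tight arrangement on top of the costly product, and it guessed a value in the range it knew for ring contractions of this kind.

Now to the optimised saddle point, where the reacting atoms C1, C8, C2 and C5 close a ring of four atoms. It has a single imaginary frequency of 684i cm-1, and the path has a single stage. The new bond comes up for inspection at once: the calculation finds C1-C5 at 1.80 Å at the transition state, against C1-C5 at 1.46 Å at the product end of the path. The blind forecast of 1.90 Å for C1-C5 at the transition state came out 0.10 Å too long, which counts as a hit. The bond being given up starts with C8-C1 at 1.53 Å at the reactant end of the path, and the saddle point has C8-C1 at 2.18 Å at the transition state. On this second distance, the forecast of 2.10 Å for C8-C1 came out 0.08 Å too short, which counts as a hit.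

Lengths alone leave open how far the electrons have moved, and for that the bond orders are the tool. A word on terms: by bond order is meant the Wiberg bond order in the IAO basis, by charge the IAO charge, at B3LYP-D3(BJ)/def2-SVP. The saddle point shows a C1-C5 bond order of 0.46 at the transition state and a C8-C1 bond order of 0.35. The two bonds of the carbon backbone that swap their double-bond character stand at a C8-C2 bond order of 1.36 and a C2-C5 bond order of 1.34. Put as progress along each bond's own change, C1-C5 has made 49% of its change in bond order, while C8-C1 has made 63% of its change in bond order. Over the pair, the two forming and breaking bonds have made 56% of their change in bond order on average. As for where the saddle point lies on the way, the blind forecast that the transition state would be late does not hold: the saddle point is central.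

That leaves the energies, and a convention is needed for them: unless something else is named, an energy here is an electronic energy at M06-2X/def2-TZVP on geometries from B3LYP-D3(BJ)/def2-SVP in the gas phase, and a barrier is counted from the minimum at the reactant end of the path. Between the two lactones the computed structures give a 30.6 kcal/mol reaction energy in electronic energy between the minima at the two ends of the path at M06-2X/def2-TZVP//B3LYP-D3(BJ)/def2-SVP in the gas phase. The climb to the saddle point comes out as a barrier of 80.0 kcal/mol in electronic energy above the minimum at the reactant end of the path at M06-2X/def2-TZVP//B3LYP-D3(BJ)/def2-SVP in the gas phase. The blind forecast of 58.0 kcal/mol for the barrier in electronic energy above the minimum at the reactant end of the path at M06-2X/def2-TZVP//B3LYP-D3(BJ)/def2-SVP in the gas phase came out 22.0 kcal/mol too low.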